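`CCOC(=O)[C:9](=[CH2:5])[C:7](C(=O)OC)=[N+:4]=[N-:1]`

The bonds to make and rework here are C5-N1, C5-C9, C9-C7, C7-N4 and N4-N1, in this reaction: `CCOC(=O)[C:9](=[CH2:5])[C:7](C(=O)OC)=[N+:4]=[N-:1]>>CCOC(=O)[C:9]1=[C:7](C(=O)OC)[N:4]=[N:1][CH2:5]1`. As drawn, from left to right, this step is a 1,5-electrocyclisation of a vinyldiazo compound to a 3H-pyrazole.

The starting molecule `[CH2:5]=[C:9](C(=O)OCC)[C:7](=[N+:4]=[N-:1])C(=O)OC` is an open chain, and the atoms that matter run C5, C9, C7, N4, N1 in that order. C5 is a methylene end: it carries two hydrogens and is joined by a double bond to C9. C9 carries an ethyl ester group, and its remaining bond runs to C7. C7 carries a methyl ester group and, through N4, the diazo unit. In that unit N4 is the inner nitrogen, drawn with a formal plus charge, and N1 is the end nitrogen, drawn with a formal minus charge. N4 and N1 are drawn with a double bond between them, and the drawing of the product has a double bond there as well.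

The two ends of the chain, C5 and N1, are the atoms that have to meet. C5-N1 forms, and it is the one new bond of the step. C5-C9 drops to a single bond, and so does C7-N4. C9-C7 rises to a double bond. No bond is lost outright, and no hydrogen changes its place.

The product `CCOC(=O)[C:9]1=[C:7](C(=O)OC)[N:4]=[N:1][CH2:5]1` is a ring of five atoms, closed by that new bond. Its carbon-carbon double bond now bears one ester group at each end, the ethyl ester on C9 and the methyl ester on C7, while C5 keeps its two hydrogens and stands between N1 and C9. The formal charges of the diazo unit are gone.

B3LYP-D3(BJ)/def2-SVP, gas phase, for energies, geometries and harmonic frequencies alike; in this class one molecule passes through the saddle point, and both barriers count from the reactant at its lowest located minimum. Vibrations keep half a quantum each even at absolute zero: the zero-point energy; its change on the way to the saddle point goes into the barrier. In electronic energy 31.2 kcal/mol, with zero-point energy 29.9 kcal/mol: this reaction's correction comes to -1.3 kcal/mol. Four in five of 57 counted reactions of the class show a correction from -1.2 kcal/mol to -0.8 kcal/mol, median -1.0 kcal/mol. What to try on a further reaction of the class: take off 1.0 kcal/mol, allow a margin of 0.2 kcal/mol; at least four cases in five stayed inside that. For this reaction the median correction gives 30.2 kcal/mol, the computed barrier 29.9 kcal/mol: a gap of 0.3 kcal/mol, outside the margin.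

How often such an estimate holds was counted on some computed cases of the class; for further cases it may hold less often.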